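`COC[SiH2:3][N:5](C)[C:8](C)=[O:1]`

The amide nitrogen N5 carries Si3, a methyl group and the acetyl carbon C8, and C8 bears the carbonyl oxygen O1. Si3 itself holds two hydrogens and the one group that varies: methoxymethyl in `COC[SiH2]N(C)C(C)=O`, cyclopentyl in `CC(=O)N(C)[SiH2]C1CCCC1`. The group that varies stands on the very atom that gains one bond and loses another. For the methoxymethyl member the change is drawn as `COC[SiH2:3][N:5](C)[C:8](C)=[O:1]>>COC[SiH2:3][O:1]/[C:8](C)=[N:5]/C`. Si3-O1 forms and Si3-N5 breaks in the same step, C8-O1 drops to a single bond and N5-C8 rises to a double bond, and the cyclopentyl member changes the same bonds.

The forecaster reasoned that silicon with partial bonds to both heteroatoms would be stabilized by substituents that pull electron density away from it. The forecaster expected the ether oxygen of the methoxymethyl group to lower the electron density on Si3, and it thought the cyclopentyl group mildly donating. The forecaster judged the methoxymethyl group the slimmer of the two, and it reasoned that this should suit the geometry at the saddle point. The forecaster concluded that the methoxymethyl member would have the lower barrier, and it guessed a size for the gap.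

The level is ωB97M-V/def2-TZVP//B3LYP-D3(BJ)/def2-SVP in the gas phase, the energies are given in electronic energy and a barrier is counted from the minimum at the reactant end of the path, unless something else is named. The blind forecast that the methoxymethyl member would have the lower barrier holds: the barrier in electronic energy above the minimum at the reactant end of the path at ωB97M-V/def2-TZVP//B3LYP-D3(BJ)/def2-SVP in the gas phase for the methoxymethyl member, 9.4 kcal/mol, is lower than that for the cyclopentyl member, 13.2 kcal/mol. On the size of the gap, the blind forecast of 1.5 kcal/mol for the gap by which the methoxymethyl member would lie below the other, both barriers taken in electronic energy above the minimum at the reactant end of the path at ωB97M-V/def2-TZVP//B3LYP-D3(BJ)/def2-SVP in the gas phase, came out 2.3 kcal/mol too small. From one member to the other, the barrier in electronic energy above the minimum at the reactant end of the path at ωB97M-V/def2-TZVP//B3LYP-D3(BJ)/def2-SVP in the gas phase of the methoxymethyl member lies 3.8 kcal/mol below that of the cyclopentyl member.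

The two saddle points come next. The charges are IAO charges and the bond orders are of Wiberg's kind, in the IAO basis, at B3LYP-D3(BJ)/def2-SVP. Along the path, the transition state is central in both members. For the two bonds at Si3 and the charges on the atoms they join, the two members are about the same in the share of its change in bond order that Si3-O1 has made, the share of its change in bond order that Si3-N5 has made, the charge on Si3, the charge on N5 and the charge on O1, all at the transition state. The step ends at `C/N=C(\C)O[SiH2]COC` and `C/N=C(\C)O[SiH2]C1CCCC1`, and for these ends of the path the reaction energy in electronic energy between the minima at the two ends of the path at ωB97M-V/def2-TZVP//B3LYP-D3(BJ)/def2-SVP in the gas phase for the methoxymethyl member, 1.2 kcal/mol, is lower than that for the cyclopentyl member, 4.8 kcal/mol.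

A second look at the barriers comes from the method that supplied the geometries. The methoxymethyl member has an 11.8 kcal/mol barrier in electronic energy above the minimum at the reactant end of the path at B3LYP-D3(BJ)/def2-SVP in the gas phase for the methoxymethyl member. The cyclopentyl member has a 15.4 kcal/mol barrier in electronic energy above the minimum at the reactant end of the path at B3LYP-D3(BJ)/def2-SVP in the gas phase for the cyclopentyl member.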